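`CC[CH:8]=[N+:7]=[N-:2].CC(C)(C)[C:3]#[C:1]C`

Begin at the reactant end of the path, and trust only what the drawing shows: two separate molecules, with no bond yet between them. In the diazo compound, C8 holds an ethyl group and one hydrogen and is double-bonded to N7, and N7 is double-bonded to the terminal N2; N7 carries a formal plus charge, N2 a formal minus charge. In the alkyne, C1 and C3 are joined by a triple bond, C1 holding a methyl group and C3 a tert-butyl group. The change as drawn is `CC[CH:8]=[N+:7]=[N-:2].CC(C)(C)[C:3]#[C:1]C>>CC[C@H:8]1[N:7]=[N:2][C:3](C(C)(C)C)=[C:1]1C`. The step drawn here, read from left to right, is a 1,3-dipolar cycloaddition of a diazo compound to an alkyne.

Check that drawing atom by atom. C8-C1 forms and N2-C3 forms, two new bonds, and the drawn product holds a five-membered ring of C8, N7, N2, C3 and C1. C8-N7 drops to a single bond. C1-C3 drops to a double bond. Both formal charges are gone from the drawn ring. C8 keeps its ethyl group and its hydrogen, the methyl group stays on C1, and the tert-butyl group stays on C3. So the drawing pairs C8 with the methyl-bearing carbon and N2 with the carbon that holds the tert-butyl group. A drawing settles connectivity and formal charges and stops there; distances and heights have to come from the calculation.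

The level is B3LYP-D3(BJ)/def2-SVP in the gas phase, the energies are given in electronic energy and a barrier is counted from the complex of the two partners, unless something else is named. Also, by bond order is meant the Wiberg bond order in the IAO basis.

Take the pair C8 and C1 and the pair N2 and C3: what separates each pair on the climb, and at what energy? At 25% of the stretch of the path in which the bonds change, the electronic energy at B3LYP-D3(BJ)/def2-SVP in the gas phase is 19.0 kcal/mol above the complex of the two partners, with C8-C1 at 2.36 Å (bond order 0.21), N2-C3 at 2.42 Å (0.18).

Where does the transition state lie? The transition state is reached at 31% of the stretch of the path in which the bonds change.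

How high is that saddle point? The calculation gives a 19.5 kcal/mol barrier above the complex of the two partners, in electronic energy at B3LYP-D3(BJ)/def2-SVP in the gas phase. Beside it stands a 21.3 kcal/mol barrier above the complex of the two partners, in electronic energy at ωB97M-V/def2-TZVP//B3LYP-D3(BJ)/def2-SVP in the gas phase.

And how far have the two forming bonds come there? At the transition state the two forming bonds stand, on average, at 25% of their change in bond order; under 40% counts as early and over 60% as late, so it is early; the per cent of the stretch measures something else, the place on the way.

The path runs in one stage.

Now back to C8-C1 and N2-C3 on the far side of the saddle point: what are their lengths and bond orders there, and what is the energy? At 74% of the stretch of the path in which the bonds change, the electronic energy at B3LYP-D3(BJ)/def2-SVP in the gas phase is 11.3 kcal/mol below the complex of the two partners, with C8-C1 at 1.72 Å (bond order 0.87), N2-C3 at 1.89 Å (0.75).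

Even so, the point at 74% of that stretch is not the path's end: its energy stands 36.7 kcal/mol above the minimum at the product end of the path. The step has a -48.0 kcal/mol reaction energy between the minima at the two ends of the path, in electronic energy at B3LYP-D3(BJ)/def2-SVP in the gas phase.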